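Which bonds are lost in the step `N#C[C:8]1=[C:1](C#N)[C@H:5]2[CH2:10][CH2:3][C@@H:2]1[CH:7]=[C:4]2C(=O)C(F)(F)F>>N#C[c:8]1[c:1](C#N)[cH:5][c:4](C(=O)C(F)(F)F)[cH:7][cH:2]1.[CH2:10]=[CH2:3]`, which molecules result, and what does the calculation give for its two sides? In `N#C[C:1]1=[C:8](C#N)[C@H:2]2[CH:7]=[C:4](C(=O)C(F)(F)F)[C@@H:5]1[CH2:10][CH2:3]2` cyano groups stand on C1 and C8 and a trifluoroacetyl group stands on C4, which places two of these substituted carbons next to C5 and the third next to C2. As drawn, from left to right, this step is a retro-Diels-Alder loss of an alkene from a bicyclooctadiene to an arene. The reactant is a bicyclic diene with eight ring carbons: C5 and C2 are its bridgeheads, each carrying one hydrogen, and three two-carbon bridges span them. Double bonds join C1 to C8 and C4 to C7 in two of these bridges, and the third consists of the methylene carbons C10 and C3, which bear hydrogens alone. Two bonds break, C5-C10 and C2-C3, and they are the bonds that hold this methylene bridge on the bridgeheads. No bond forms between atoms that were apart on the reactant side. The C3-C10 bond rises to a double bond, and this pair of carbons leaves as ethene, `C=C`. C1-C8 and C7-C4, drawn double in the reactant, and C5-C1, C5-C4, C8-C2 and C2-C7, drawn single there, are ring bonds of the arene `N#C[c:8]1[cH:2][cH:7][c:4](C(=O)C(F)(F)F)[cH:5][c:1]1C#N` on the product side. That arene is a benzene ring with its cyano groups on the neighbouring carbons C1 and C8 and its trifluoroacetyl group on C4, para to C8. The two reaction energies told here are taken between the separate, relaxed molecules of the two sides, as the product side's energy less the reactant side's; a single level serves throughout, B3LYP-D3(BJ)/def2-SVP in the gas phase, for geometries and harmonic frequencies too; in this class one molecule becomes two; free energies are for ideal gases at 298.15 K, each species at 1 atm. For this step the calculation gives a reaction energy of 7.9 kcal/mol in electronic energy and of -8.9 kcal/mol in free energy: its correction is -16.8 kcal/mol. One molecule ends as two, so vibration has turned into free motion: the entropy term alone comes to -13.3 kcal/mol; the remaining -3.5 kcal/mol of the correction comes from zero-point energy and thermal enthalpy. Over 8,144 computed steps of every class in which one molecule becomes two (up to 24 non-hydrogen atoms), the middle one of the corrections is -15.1 kcal/mol; four in five stay between -17.1 kcal/mol and -13.3 kcal/mol; a step of an unknown class can go by this: take 15.1 kcal/mol off its electronic reaction energy, give or take 2.0 kcal/mol. The margin is too narrow for some kinds of splitting, though, which take off about 18 kcal/mol. In this one class 149 steps are counted: median correction -16.5 kcal/mol, four fifths of them between -17.0 kcal/mol and -15.8 kcal/mol; this step lies inside that range. On a further step of the class the estimate of the reaction energy in free energy is its electronic reaction energy less 16.5 kcal/mol, give or take 0.7 kcal/mol, that range's farthest reach from its median; a margin here is on the correction alone, not on the reaction energy's own accuracy. This step by the coarser rule: -7.2 kcal/mol, against -8.9 kcal/mol from the calculation, a gap of 1.7 kcal/mol, inside that rule's margin of 2.0 kcal/mol. The class's rule on this step: 7.9 kcal/mol less 16.5 kcal/mol gives -8.6 kcal/mol, 0.3 kcal/mol from the computed -8.9 kcal/mol, inside the class's margin of 0.7 kcal/mol; here the class's rule comes nearer.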